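Look at the board, everyone: `CC(C)(C)c1ccc(-[c:9]2[n:7][s:1][c:4](=O)[o:6]2)cc1>>CC(C)(C)c1ccc([C:9]#[N+:7][S-:1])cc1.O=[C:4]=[O:6]`. Which bonds have to be broken, and which made? C9-O6 and S1-C4 have to break, and no atoms that start apart are joined. What is made is bond order: C9-N7 rises to a triple bond, and C4-O6 rises to a double bond. All four changes belong to the same step, which starts from one molecule and gives two.

Now take the reactant, `CC(C)(C)c1ccc(-[c:9]2[n:7][s:1][c:4](=O)[o:6]2)cc1`. Follow its heterocycle around with your finger and you pass C9, N7, S1, C4 and O6, then come back to C9, so you have a five-membered ring. What hangs on that ring? C9 carries a benzene ring with a tert-butyl group at its para position, and C4 carries a carbonyl oxygen that has no label.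

Cut C9-O6 and S1-C4 in your head. What do you hold? Two fragments. One is C4 with O6 and the carbonyl oxygen: that is carbon dioxide, `O=[C:4]=[O:6]`, with C4 in the middle between its two oxygens. The other is a chain of C9, N7 and S1 with the aryl group on C9: that is `CC(C)(C)c1ccc([C:9]#[N+:7][S-:1])cc1`, a nitrile sulfide. Look at the formal charges as drawn: N7 bears a plus, S1 bears a minus, and the reactant is drawn with none. Of the five ring connections, two are cut and three survive, the one between N7 and S1 among them.

How high is the pass between these structures? Each number in a solvent rests on single points at the gas-phase geometries, in electronic energy at B3LYP-D3(BJ)/def2-SVP, and is set against the gas phase; the barrier is counted from the minimum at the reactant end of the path; up to 0.5 kcal/mol counts as about the same. The calculation finds a barrier of 33.5 kcal/mol in the gas phase. C9 bears the aryl group on both sides of the arrow. With the conductor-like model, acetonitrile lowers the barrier by 1.4 kcal/mol; toluene lowers it by 0.7 kcal/mol. With SMD, acetonitrile lowers the barrier by 1.7 kcal/mol; toluene lowers it by 1.0 kcal/mol. For each solvent the two continuum models, the conductor-like one and SMD, give barriers within 0.5 kcal/mol of each other. S1 ends as the terminal atom of the chain drawn in the product. Charges are IAO charges. The labelled atoms are C9, N7, S1, C4 and O6, the ring atoms of the reactant as drawn; C9-O6 and S1-C4 break at them, C9-N7 rises to a triple bond and C4-O6 rises to a double bond. At the transition state the labelled atoms bear 0.20 e less charge, signs aside, than at the reactant end of the path. In every 100 steps computed alike whose labelled atoms bear over 0.10 e less charge, signs aside, at the transition state, acetonitrile in the conductor-like model lowers the barrier in 31, raises it in 33 and leaves it about the same in 36: this step belongs to the 31 with the lower barrier; in SMD acetonitrile lowers this step's barrier. For steps of this kind the more reliable ωB97M-V/def2-TZVP puts the gas-phase barrier about 8 kcal/mol higher than B3LYP-D3(BJ)/def2-SVP does, which would make it about 42 kcal/mol for this step.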